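`C[SiH:9](C)[O:3]/[CH:1]=[CH:5]\[CH:8]=[N:6]\c1cc(F)cc(F)c1`

A dimethylsilyl group on O3 at one end of an open chain, and a phenyl ring with fluorine at both meta positions on N6 at the other, stand at the reacting atoms of the reaction as drawn, `C[SiH:9](C)[O:3]/[CH:1]=[CH:5]\[CH:8]=[N:6]\c1cc(F)cc(F)c1>>C[SiH:9](C)[N:6](c1cc(F)cc(F)c1)/[CH:8]=[CH:5]\[CH:1]=[O:3]`.

As drawn, from left to right, this step is a 1,5-shift of a silyl group from oxygen to nitrogen.

The reactant is a silyl enol ether whose chain ends in an imine. O3 is bonded to Si9 and to C1, C1 is doubly bonded to C5, and C5 is singly bonded to C8. C8 is the imine carbon, doubly bonded to N6, and the aryl ring is the one substituent on N6. Si9 carries two methyl groups and a hydrogen, and C1, C5 and C8 each carry one hydrogen. Across the C5-C1 double bond of the reactant, O3 and C8 stand cis, and across the imine double bond the aryl ring stands trans to C5.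

The product is an aldehyde whose chain ends in an enamine nitrogen. N6 carries three groups, namely Si9, the aryl ring and C8, while O3 is bonded to C1 alone as the aldehyde oxygen. N6-Si9 is the new bond, and O3-Si9 is lost. C1-O3 rises to a double bond, and C8-C5 rises to a double bond. N6-C8 drops to a single bond, and C5-C1 drops to a single bond. Across the C8-C5 double bond of the product, N6 and C1 stand cis. Reactant and product are isomers, and both are neutral as drawn.

Reaction energies are differences between the reactant and the product, each at its lowest located minimum; the comparison is of electronic energies in the gas phase; both levels are run on one set of geometries, from B3LYP-D3(BJ)/def2-SVP.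

From B3LYP-D3(BJ)/def2-SVP to B3LYP-D3(BJ)/def2-TZVP this step's reaction energy goes from 3.0 kcal/mol to 4.4 kcal/mol; that is a shift of +1.4 kcal/mol.

Over 38 counted steps of this class, shifts run from +1.1 kcal/mol to +2.2 kcal/mol in eight cases of ten, with a median of +1.5 kcal/mol; among those counted, this step lies inside that span.

For a further step in this class, the reaction energy at B3LYP-D3(BJ)/def2-TZVP is estimated as the one at B3LYP-D3(BJ)/def2-SVP plus 1.5 kcal/mol, usually to within 0.7 kcal/mol, that span's farthest reach from its median; the margin tells how well the one level can stand in for the other in this class, not how accurate either is.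

Applied to this step, the rule turns 3.0 kcal/mol into 4.5 kcal/mol (plus 1.5 kcal/mol); the value computed at B3LYP-D3(BJ)/def2-TZVP is 4.4 kcal/mol; the two values lie 0.1 kcal/mol apart, inside the margin; the rule aside, 1.4 kcal/mol separates the value at B3LYP-D3(BJ)/def2-SVP from the value at B3LYP-D3(BJ)/def2-TZVP.

How often such an estimate holds was counted on some computed cases of the class; for further cases it may hold less often.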